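Two molecules, one new ring. On seeing them the forecaster thought at once of a nitrone adding across a terminal alkene. I follow that line before I look at any number.

The structures come before anything else. I note that partner A is `C=CC[N+:7](=[CH2:4])[O-:1]`, which bears O1, C4 and N7, and partner B is `[CH2:3]=[CH:5]CC#N`, which bears C3 and C5. C4 is a methylene end, doubly bonded to N7. O1 carries the formal negative charge and N7 the positive one. In the other molecule C3 is the terminal methylene and C5 bears the cyanomethyl group. The bond C4-C3 forms. The bond O1-C5 forms. The product `C=CCN1CC[C@H](CC#N)O1` holds a ring of five atoms.

Now the forecast. The forecaster reasoned that the cyano group, cut off by a methylene, would pull only weakly on the alkene. It reasoned that the alkene should therefore behave like a plain terminal olefin, so the barrier should be that of an unactivated case. The forecaster assumed that the complex of the two molecules would be bound to some degree, and it counted the barrier from there.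

On the geometry, the forecaster expected the carbon-carbon contact to be the tighter of the two. It reasoned that the nitrone carbon would be the nucleophilic end meeting the open end of the alkene, a mistaken premise, since the nucleophilic end of a nitrone is the oxygen. The oxygen-carbon contact should in its view be somewhat longer, since it would go to the substituted carbon. The forecaster judged that both contacts would stand short of finished bonds, and it thought the heat released by ring closure would be moderate. It concluded that the transition state would be central.

Now the calculation. I start with the shape. The reacting atoms form a ring of five atoms at the saddle point, in the endo arrangement, and along the path the bonds change in one stage.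

I take the carbon-carbon contact. The optimised saddle point has a C4-C3 distance of 2.13 Å at the transition state. The forecast of 2.15 Å for C4-C3 was 0.02 Å too long, which counts as a hit.

Then the oxygen-carbon contact. Here I find an O1-C5 distance of 2.14 Å. For this length, the forecast of 2.25 Å for O1-C5 was 0.11 Å too long, which counts as a hit.

For scale I want the end of the path. There the ring shows a C4-C3 distance of 1.53 Å at the product end of the path and an O1-C5 distance of 1.43 Å.

Next question: how high is the climb? A convention is needed, so I set it down once: energies are given in enthalpy at ωB97X-D/def2-TZVP//B3LYP-D3(BJ)/def2-SVP in the gas phase, unless something else is named, and a barrier is counted from the complex of the two partners. The step closes with a -24.9 kcal/mol reaction energy in enthalpy between the minima at the two ends of the path at ωB97X-D/def2-TZVP//B3LYP-D3(BJ)/def2-SVP in the gas phase. The calculation gives a barrier of 18.9 kcal/mol in enthalpy above the complex of the two partners at ωB97X-D/def2-TZVP//B3LYP-D3(BJ)/def2-SVP in the gas phase. On that height, the blind forecast of 18.0 kcal/mol for the barrier in enthalpy above the complex of the two partners at ωB97X-D/def2-TZVP//B3LYP-D3(BJ)/def2-SVP in the gas phase was 0.9 kcal/mol too low, which counts as a hit.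

Last question: how far along do the bonds stand at the saddle point? One more definition: by bond order is meant the Wiberg bond order in the IAO basis, by charge the IAO charge, at B3LYP-D3(BJ)/def2-SVP. In these terms C4-C3 has made 43% of its change in bond order at the transition state, and O1-C5 has made 36% of its change in bond order. I also note that on average the two forming bonds stand at 40% of their change in bond order. The old multiple bonds are still there to see, with a bond order of 1.36 for C4-N7 and a bond order of 1.52 for C3-C5. Where the saddle point lies along the path is then settled: the blind forecast that the transition state would be central does not hold: this is an early transition state.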